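In `O=[C:8]1[O:6][CH2:2][CH:5]=[CH:7][C@H:1]1c1ccco1>>O=[C:8]=[O:6].c1coc(/[CH:1]=[CH:7]/[CH:5]=[CH2:2])c1`, C1-C8 breaks, C2-O6 breaks, C1-C7 rises to a double bond, C5-C2 rises to a double bond, O6-C8 rises to a double bond, and C7-C5 drops to a single bond. As drawn, from left to right, this step is a retro-hetero-Diels-Alder loss of carbon dioxide from a 3,6-dihydro-2-pyranone to a diene. No bond forms between atoms that are unbonded in the reactant. The reactant `O=[C:8]1[O:6][CH2:2][CH:5]=[CH:7][C@H:1]1c1ccco1` is a cyclic ester with a six-membered ring, whose members in ring order are C8, O6, C2, C5, C7 and C1. C8 is the carbonyl carbon: it bears the exocyclic oxygen, the ring oxygen O6 and C1. C2 is a methylene group between O6 and C5. C5 and C7 each bear one hydrogen and are the two carbons of the only carbon-carbon double bond of that ring. C1 is a stereocentre: it bears one hydrogen, a furan ring attached through the carbon next to the furan oxygen, and its ring bonds to C7 and C8. None of the bonds of the furan ring stands among those that change. The six-membered ring opens at two places, and its atoms end up in two molecules. C8 and O6, with the carbonyl oxygen, become carbon dioxide `O=[C:8]=[O:6]`, in which C8 bears two double bonds to oxygen. C1, C7, C5 and C2 become the four-carbon chain of the diene `[CH2:2]=[CH:5]/[CH:7]=[CH:1]/c1ccco1`. In it, C2 is a methylene end, and C1 bears the furan ring and one hydrogen and is no longer a stereocentre. The furan ring and C5 are drawn trans across the new double bond at C1. Counted from the reactant at its lowest located minimum; in this class one molecule passes through the saddle point; all at B3LYP-D3(BJ)/def2-SVP in the gas phase, the geometries and harmonic frequencies too. The energy that vibrations keep at absolute zero, the zero-point energy, differs between starting point and saddle point: that difference is added. The barrier goes from 36.4 kcal/mol in electronic energy to 33.7 kcal/mol with zero-point energy: by -2.7 kcal/mol. 491 reactions counted for the class: a median correction of -2.5 kcal/mol, four in five between -2.8 kcal/mol and -2.1 kcal/mol. Among these reactions a correction of -2.5 kcal/mol brought the electronic barrier to the one with zero-point energy, within a margin of 0.4 kcal/mol, in at least four cases in five. For this reaction the median correction gives 33.9 kcal/mol, the computed barrier 33.7 kcal/mol: a gap of 0.2 kcal/mol, inside the margin.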